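Exam question: what does the step `C[S:5](C)=O.C1CC1[C:6](=[O:4])[O:2][OH:1]>>C[S:5](C)(=O)=[O:1].C1CC1[C:6]([OH:4])=[O:2]` ask of its bonds, and how far does its barrier differ from level to level when the structures stay those of a single optimisation?

Answer: S5-O1 and H1-O4 have to form, and O1-H1 and O1-O2 have to break. In the drawing, O2-C6 rises to a double bond and C6-O4 drops to a single bond. As drawn, from left to right, this step is an oxidation of a sulfoxide to a sulfone by a peracid.

Read off the drawing, the sulfur S5 carries two methyl groups and one oxygen on the left, and two methyl groups and two oxygens on the right. The new oxygen on sulfur is O1, the outer oxygen of the peroxy group. Its neighbour in the peroxy link is O2, which stays on C6. The hydrogen H1 starts on O1 and ends on O4, the oxygen drawn double to C6 in the reactant. C6 carries a three-membered carbon ring on both sides of the equation, and no bond of that ring changes as drawn.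

The saddle point and the minima on both sides were optimised at B3LYP-D3(BJ)/def2-SVP, and every other level is a single point on those structures. Three questions stay open. What does a change of level do to the barrier? How high is the barrier at each level? What is the reaction energy at each level? For what comes next, energies are given in electronic energy at B3LYP-D3(BJ)/def2-SVP in the gas phase, unless something else is named, and a barrier is counted from the separated molecules.

The first level to try differs from the geometry's own in its basis set alone. In electronic energy in the gas phase, the change from B3LYP-D3(BJ)/def2-SVP to B3LYP-D3(BJ)/6-31G(d)//B3LYP-D3(BJ)/def2-SVP moves the barrier, counted from the separated molecules, by 0.6 kcal/mol, which counts as about the same. The second level carries another functional as well as another basis set. In electronic energy in the gas phase, the change from B3LYP-D3(BJ)/def2-SVP to ωB97X-D/6-311+G(d,p)//B3LYP-D3(BJ)/def2-SVP raises the barrier, counted from the separated molecules, by 9.5 kcal/mol. For the height of the saddle point itself, keeping the structures of the saddle point and of the minima on both sides as B3LYP-D3(BJ)/def2-SVP gave them, the barrier in electronic energy above the separated molecules in the gas phase is 6.0 kcal/mol at B3LYP-D3(BJ)/def2-SVP, 5.4 kcal/mol at B3LYP-D3(BJ)/6-31G(d) and 15.5 kcal/mol at ωB97X-D/6-311+G(d,p).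

The last question leaves the saddle point for the two sides of the equation. The calculation finds a -53.6 kcal/mol reaction energy in electronic energy between the separate, relaxed molecules of the two sides at B3LYP-D3(BJ)/def2-SVP in the gas phase. Next comes a -55.8 kcal/mol reaction energy in electronic energy between the separate, relaxed molecules of the two sides at B3LYP-D3(BJ)/6-31G(d)//B3LYP-D3(BJ)/def2-SVP in the gas phase. Last comes a -58.7 kcal/mol reaction energy in electronic energy between the separate, relaxed molecules of the two sides at ωB97X-D/6-311+G(d,p)//B3LYP-D3(BJ)/def2-SVP in the gas phase. Outside that comparison, ωB97M-V/def2-TZVP, which benchmarks usually find more accurate, gives this step a reaction energy of -71.5 kcal/mol on the same geometries.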